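Student: For the step `C[N:2]([CH2:9][CH:5]=[CH2:1])[C:6](c1cccc(Cl)c1)=[CH2:8]>>C/[N:2]=[C:6](/c1cccc(Cl)c1)[CH2:8][CH2:1][CH:5]=[CH2:9]`, how high is the barrier, and what does the transition state look like?

Tutor: On seeing these structures, the forecaster thought of six atoms moving in one cyclic array. It pictured C8-C1 forming while N2-C9 loosened in one concerted motion.

Let us read the drawing together before going on. N2 carries a methyl group, the allyl chain through C9, and C6. C6 bears a chlorinated aryl ring and a double bond to C8. At the far end of the allyl chain stands C1, doubly bonded to C5. Across the step, C8-C1 forms and N2-C9 breaks. C6-N2 rises to a double bond, and so does C9-C5. C8-C6 drops to a single bond, and so does C5-C1. The reacting atoms form a ring of six atoms, in a chair.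

The step drawn here, read from left to right, is a Claisen-type [3,3]-sigmatropic rearrangement of an allyl vinyl or allyl aryl ether, sulfide or amine.

Now follow the forecaster's line of thought. The forecaster reasoned that the step would be strongly exergonic, since a strong carbon-nitrogen double bond would replace a weaker nitrogen-carbon single bond. It concluded that the transition state should therefore be early, shifted toward the reactant side. The forecaster expected C8-C1 to be still long at that point. It expected N2-C9 to have stretched only moderately, since that bond would be shorter and firmer to begin with. The forecaster thought that the nitrogen lone pair would push electron density onto C8 and help the new bond along. It judged that the barrier should go with the kind of step at hand: neutral, chair-shaped, with an aryl group on C6.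

With that in mind, we can turn to the calculation and take one question at a time. The bond that breaks comes up for inspection here. The optimised structures have N2-C9 at 1.47 Å at the reactant end of the path, and then N2-C9 at 1.95 Å at the transition state. The forecast of 2.02 Å for N2-C9 is 0.07 Å longer than the calculated value and counts as a hit.

Next comes the bond that forms. The calculation places C8-C1 at 2.13 Å, and then C8-C1 at 1.55 Å at the product end of the path. The blind forecast of 2.22 Å for C8-C1 at the transition state is 0.09 Å longer than the calculated value and counts as a hit.

Lengths alone leave open how far each bond has come, so we need a second measure. Charges are IAO charges and bond orders are Wiberg bond orders in the IAO basis, at B3LYP-D3(BJ)/def2-SVP. For the two drawn changes, the saddle region shows a C8-C1 bond order of 0.45 at the transition state and an N2-C9 bond order of 0.50. Around the ring stand a C6-N2 bond order of 1.36 and a C9-C5 bond order of 1.39. Beside those come a C8-C6 bond order of 1.39 and a C5-C1 bond order of 1.46.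

Now put those figures on a scale from reactant to product. C8-C1 has covered 46% of the way to its product bond order, and N2-C9 has covered 49% of the way to its product bond order. The two forming and breaking bonds have made 47% of their change in bond order on average. The path runs in one stage. At the transition state, N2-C9 and C8-C1 are about equally far along. The blind forecast that the transition state would be early does not hold: the transition state is central.

The charges deserve a short look too, taken atom by atom. The calculation assigns -0.19 e on N2 at the reactant end of the path and -0.26 e on N2 at the transition state. Its neighbour in the breaking bond carries -0.14 e on C9 at the reactant end of the path and -0.19 e on C9 at the transition state.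

That leaves the energy, the part of your question we saved for the end. The level is ωB97M-V/def2-TZVP//B3LYP-D3(BJ)/def2-SVP in the gas phase, the energies are given in free energy (low modes after Grimme, 1 M) and a barrier is counted from the minimum at the reactant end of the path, unless something else is named. For the whole step there is a reaction energy that comes to -7.2 kcal/mol between the minima at the two ends of the path, in free energy (low modes after Grimme, 1 M) at ωB97M-V/def2-TZVP//B3LYP-D3(BJ)/def2-SVP in the gas phase. The climb to the transition state is a barrier that comes to 36.8 kcal/mol above the minimum at the reactant end of the path, in free energy (low modes after Grimme, 1 M) at ωB97M-V/def2-TZVP//B3LYP-D3(BJ)/def2-SVP in the gas phase. The blind forecast of 27.0 kcal/mol for the barrier in free energy (low modes after Grimme, 1 M) above the minimum at the reactant end of the path at ωB97M-V/def2-TZVP//B3LYP-D3(BJ)/def2-SVP in the gas phase lies 9.8 kcal/mol under the calculated value.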